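`COC(=O)C[N+:4](=[CH2:8])[O-:1].FC[C:2]#[CH:9]>>COC(=O)C[N:4]1[CH2:8][CH:9]=[C:2](CF)[O:1]1`

`CC[N+:4](=[CH2:8])[O-:1].FC[C:2]#[CH:9]>>CC[N:4]1[CH2:8][CH:9]=[C:2](CF)[O:1]1`

The pair shown is made of two reactions of a single class: from left to right as drawn, a 1,3-dipolar cycloaddition of a nitrone to an alkyne each time.

One group is all that separates the two drawings: the substituent on N4, which is (methoxycarbonyl)methyl in the (methoxycarbonyl)methyl member and ethyl in the ethyl member. On the left-hand side of each reaction stand two molecules. One is a nitrone, with a positive charge on N4, a negative charge on O1 and a double bond from N4 to the methylene carbon C8. The other is a terminal alkyne, C2 triple-bonded to C9, with a fluoromethyl group on C2. On the right-hand side stands one uncharged molecule, a five-membered ring running N4, C8, C9, C2, O1 and back to N4. For both members the right-hand side has two bonds that the left-hand side lacks, C8-C9 and O1-C2. C8-N4 drops to a single bond, and C9-C2, triple on the left, is a double bond on the right. The varied group sits on N4 on both sides, directly on an atom whose bonds change. Its methylene carbon is the atom bonded to N4; the ester carbon of the one group and the terminal methyl carbon of the other stand one carbon further off.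

A difference of 1.0 kcal/mol or less is too close to call; above that, the lower reaction energy is the more negative or less positive one; either member's reaction energy is a difference between the separate, relaxed molecules of the two sides: right-hand side less left-hand side; reactants and products keep their gas-phase structures, and the solvent model is applied to these in a single-point calculation; the reaction energies compared are electronic ones, from the single level B3LYP-D3(BJ)/def2-SVP. In the gas phase the reaction energy of the (methoxycarbonyl)methyl member is -57.0 kcal/mol and that of the ethyl member -52.6 kcal/mol; the (methoxycarbonyl)methyl member's reaction energy is the lower of the two, by 4.4 kcal/mol. For the reaction energy in a conductor-like polarizable continuum model of toluene the calculation returns -53.4 kcal/mol for the (methoxycarbonyl)methyl member and -49.5 kcal/mol for the ethyl member, so that the (methoxycarbonyl)methyl member lies 3.9 kcal/mol lower. The difference, the ethyl member's reaction energy less the (methoxycarbonyl)methyl member's, is itself a reaction energy: that of a formal exchange, the ethyl member's reaction run forwards and the (methoxycarbonyl)methyl member's run backwards. Between the gas phase and the conductor-like model of toluene the shifts in reaction energy are +3.6 kcal/mol for the (methoxycarbonyl)methyl member, +3.1 kcal/mol for the ethyl member; the difference was +4.4 kcal/mol and becomes +3.9 kcal/mol: a change of 0.5 kcal/mol. In this class, where 301 pairs of 307 reactions are counted, a pair's difference changes by a median of 0.2 kcal/mol, against 2.9 kcal/mol for a reaction energy alone, both as sizes; in eight pairs out of ten the change is 0.5 kcal/mol or less; 193 pairs can be ranked in the gas phase, and in the conductor-like model of toluene the ranking is unchanged in 183, reversed in none and lost, as too close, in 10; this pair is part of that count. If a further pair from the class is to be judged, carry the difference in the gas phase over unchanged; eight times out of ten the difference in the conductor-like model of toluene lies within 0.5 kcal/mol of that; the lower member stays the lower in 183 of 193 pairs that can be ranked; for a single reaction energy the median shift is 2.9 kcal/mol, two times the difference's 0.2 kcal/mol or more; the 0.5 kcal/mol reflects how the differences scatter, not how accurate the continuum model is. This pair: a change of 0.5 kcal/mol in the difference, within the 0.5 kcal/mol that covers eight pairs in ten; in the gas phase as in the conductor-like model of toluene, the lower reaction energy belongs to the (methoxycarbonyl)methyl member.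

How often such an estimate holds was counted on some computed cases of the class; for further cases it may hold less often.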